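Let us begin with the step on the board: `COc1ccccc1[CH2:7][CH2:3][O:2][C:8](SC)=[S:1]>>COc1ccccc1[CH:7]=[CH2:3].CS[C:8](=[O:2])[SH:1]`. The forecaster pictured a ring of six atoms at the transition state. As drawn, from left to right, this step is a Chugaev elimination.

Let us walk round that ring with the marker, reading only what is drawn. H7 is bonded to C7, C7 to C3, C3 to O2 and O2 to C8, and C8 carries S1 by a double bond. C8 also bears a methylthio group, which stands outside the ring. As drawn, H7-S1 forms, while H7-C7 and C3-O2 break. C7-C3 rises to a double bond, O2-C8 rises to a double bond, and C8-S1 drops to a single bond. C7 also carries an aryl ring, and we find a methoxy group on the ring carbon next to the one that holds C7.

Now we follow the forecaster's reasoning from there. The forecaster reasoned that S1 would act as an internal base and take H7 from C7 as C3-O2 breaks. The forecaster concluded that hydrogen transfer and carbon-oxygen scission would proceed together, and that the transition state should be central. A large, soft sulfur should leave H7-S1 long compared with its final value. H7-C7 should be stretched beyond its reactant value but not yet broken. The forecaster reasoned that the benzylic position and the methoxy group should stabilise any partial positive charge or radical-like character at C7, and that the barrier should lie below that of an unactivated substrate. The forecaster concluded with a figure for the barrier and for each of the two bonds to hydrogen.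

So what do we ask of the calculation? How long are the bonds to hydrogen at the saddle point, how far has each bond come, and how high is the climb?

Take H7-C7 to start. The computed structure opens with H7-C7 measuring 1.10 Å at the reactant end of the path, and the saddle point has H7-C7 measuring 1.26 Å at the transition state. The forecast of 1.36 Å for H7-C7 came out 0.10 Å too long, which counts as a hit.

Now we turn to the bond to sulfur. The path ends on H7-S1 measuring 1.35 Å at the product end of the path. At the saddle point the optimised structure has H7-S1 measuring 1.79 Å at the transition state. The forecast of 1.63 Å for H7-S1 came out 0.16 Å too short.

Next comes the carbon-oxygen bond on our list. Here the path opens with C3-O2 measuring 1.44 Å at the reactant end of the path, and the saddle point has C3-O2 measuring 2.01 Å at the transition state. H7 and O2 lie at the two ends of C7-C3, so the torsion across that bond is a number worth having on the board. The saddle point has an angle H7-C7-C3-O2 of -12° at the transition state.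

Lengths alone give us no common scale for bonds between different atoms, so we move to bond orders. Charges are IAO charges and bond orders are Wiberg bond orders in the IAO basis, at B3LYP-D3(BJ)/def2-SVP. At the saddle point we read H7-C7 with a bond order of 0.55 at the transition state and C3-O2 with a bond order of 0.35. Beside them stands H7-S1 with a bond order of 0.34. The three bonds of the ring that keep their atoms joined come next, with C7-C3 with a bond order of 1.32, O2-C8 with a bond order of 1.49 and C8-S1 with a bond order of 1.31.

We can also look at two ring atoms from one end of the path to the saddle point. O2 goes from -0.30 e on O2 at the reactant end of the path to -0.42 e on O2 at the transition state. For S1 the pair is -0.19 e on S1 at the reactant end of the path and -0.17 e on S1 at the transition state.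

How far has each bond come? H7-C7 has made 40% of its change in bond order, and C3-O2 has made 61% of its change in bond order. At the transition state, H7-C7 is less advanced than C3-O2. H7-S1 has made 35% of its change in bond order at the transition state, and C3-O2 is further along than H7-S1 at the transition state. So hydrogen transfer and carbon-oxygen scission proceed less closely together than forecast, with the scission ahead. On average the three forming and breaking bonds stand at 45% of their change in bond order at the transition state. Along the whole route, the path has a single stage. As for where the saddle point stands, the blind forecast that the transition state would be central holds: the transition state is central.

That leaves the energy of the step. Unless the sentence names something else, read every energy as free energy (low modes after Grimme, 1 atm) at M06-2X/def2-TZVP on geometries from B3LYP-D3(BJ)/def2-SVP in the gas phase and every barrier as measured from the minimum at the reactant end of the path. We write the overall balance up beside the reaction: the calculation arrives at a reaction energy of 0.0 kcal/mol at M06-2X/def2-TZVP//B3LYP-D3(BJ)/def2-SVP in the gas phase, in free energy (low modes after Grimme, 1 atm), between the minima at the two ends of the path. The climb comes out as a 39.6 kcal/mol barrier at M06-2X/def2-TZVP//B3LYP-D3(BJ)/def2-SVP in the gas phase, in free energy (low modes after Grimme, 1 atm), above the minimum at the reactant end of the path. The blind forecast of 31.0 kcal/mol for the barrier in free energy (low modes after Grimme, 1 atm) above the minimum at the reactant end of the path at M06-2X/def2-TZVP//B3LYP-D3(BJ)/def2-SVP in the gas phase came out 8.6 kcal/mol too low.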